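`CC[N+:1](=[CH2:3])[O-:2].NC(=O)[CH:6]=[CH2:8]`

Five atoms carry this step: C3, N1 and O2 of `[CH2:3]=[N+:1]([O-:2])CC`, and C6 and C8 of `[CH2:8]=[CH:6]C(N)=O`. At the saddle point these reacting atoms form a ring of five, in the endo arrangement, with the amide carbonyl group s-cis to the reacting double bond beside it. The drawn structures tell the rest. C3 is the methylene end of the first molecule, doubly bonded to N1, which bears the ethyl group and a positive formal charge; O2 sits on N1 with the negative one. In the second molecule C6 holds the amide group and C8 is the free methylene end of the alkene. C3-C6 forms and O2-C8 forms, two new bonds in the same step. C3-N1 drops to a single bond, and C6-C8 drops to a single bond as well. The formal charges are gone in the product `CC[N:1]1[CH2:3][C@@H:6](C(N)=O)[CH2:8][O:2]1`, where the amide group stands on the carbon next to C3.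

All structures, the saddle point and the minima on both sides, were optimised at B3LYP-D3(BJ)/def2-SVP in the gas phase; the other levels are single points on those geometries. As someone who wants to quote a barrier for this ring closure, I have plain questions. What does the dispersion term do to the number? What does a change of level do to it? How high is the barrier at each level?

A word on bookkeeping before any energy: what follows is electronic energy at B3LYP-D3(BJ)/def2-SVP in the gas phase wherever nothing else is named, with each barrier counted from the separated molecules.

The dispersion term comes before the rest: at B3LYP-D3(BJ)/def2-SVP, in electronic energy, the D3(BJ) dispersion term lowers the barrier, counted from the separated molecules, by 8.2 kcal/mol. Next comes the other functional with its two basis sets. With one of them, in electronic energy in the gas phase, the change from B3LYP-D3(BJ)/def2-SVP to M06-2X/6-31G(d)//B3LYP-D3(BJ)/def2-SVP moves the barrier, counted from the separated molecules, by 0.4 kcal/mol, which counts as about the same. With the other, in electronic energy in the gas phase, the change from B3LYP-D3(BJ)/def2-SVP to M06-2X/def2-TZVP//B3LYP-D3(BJ)/def2-SVP raises the barrier, counted from the separated molecules, by 4.5 kcal/mol.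

Now the barriers themselves: on the geometries optimised at B3LYP-D3(BJ)/def2-SVP, the saddle point's and those of the minima on both sides, the barrier in electronic energy above the separated molecules in the gas phase comes to 1.4 kcal/mol at B3LYP-D3(BJ)/def2-SVP, 9.6 kcal/mol at B3LYP/def2-SVP, 1.0 kcal/mol at M06-2X/6-31G(d) and 5.9 kcal/mol at M06-2X/def2-TZVP.

What remains is the energy of the ring closure as a whole. The optimisation level yields a -31.5 kcal/mol reaction energy in electronic energy between the separate, relaxed molecules of the two sides at B3LYP-D3(BJ)/def2-SVP in the gas phase. Leaving the dispersion term out, the calculation finds a -25.3 kcal/mol reaction energy in electronic energy between the separate, relaxed molecules of the two sides at B3LYP/def2-SVP//B3LYP-D3(BJ)/def2-SVP in the gas phase. The two remaining single points give a -41.6 kcal/mol reaction energy in electronic energy between the separate, relaxed molecules of the two sides at M06-2X/6-31G(d)//B3LYP-D3(BJ)/def2-SVP in the gas phase and a -33.7 kcal/mol reaction energy in electronic energy between the separate, relaxed molecules of the two sides at M06-2X/def2-TZVP//B3LYP-D3(BJ)/def2-SVP in the gas phase.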